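`C[C@@:3]1([CH:5]=O)[CH:2]=[CH:1][CH:9]=[C:4]1C(F)(F)F`

In the reactant, the ring carbon C3 carries a methyl group and a formyl group whose carbon is C5, while its ring neighbour C4 carries a trifluoromethyl group and a double bond to C9. The other ring double bond joins C2 and C1. The step as drawn is `C[C@@:3]1([CH:5]=O)[CH:2]=[CH:1][CH:9]=[C:4]1C(F)(F)F>>C[C:3]1=[CH:2][CH:1]=[CH:9][C@:4]1(C(F)(F)F)[CH:5]=O`. As drawn, from left to right, this step is a [1,5]-sigmatropic shift of an acyl group around a cyclopentadiene ring. On the right-hand side, C4 holds the formyl and trifluoromethyl groups, and C3 retains the methyl group. C5-C4 forms and C5-C3 breaks. C3-C2 and C9-C1 each rise to a double bond; C4-C9 and C1-C2 each drop to a single bond.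

From the structures alone, one would expect a migration with no stop on the way. The forecaster reasoned that C5 would stay bonded to the ring throughout and that no intermediate would be plausible. It pictured C5 bridging C3 and C4 roughly symmetrically. A path of one smooth stage should then result, with C5-C3 and C5-C4 changing together. The forecaster expected reactant and product to lie close in energy, and it reasoned that such a profile should place the transition state centrally between the two minima. On the height of the barrier, the forecaster argued that acyl groups should migrate readily around a cyclopentadiene and that the effects of the methyl and trifluoromethyl groups would roughly offset each other.

For the discussion of the path, barriers are counted from the minimum at the reactant end of the path; unless something else is named they are given in electronic energy, in the gas phase, at B3LYP-D3(BJ)/def2-SVP. By bond order is meant the Wiberg bond order in the IAO basis, by charge the IAO charge.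

The atom to follow along the path is C5. At C5, at 49% of the stretch of the path in which the bonds change the electronic energy at B3LYP-D3(BJ)/def2-SVP in the gas phase is 21.8 kcal/mol above the minimum at the reactant end of the path, with C5-C4 at 1.97 Å (bond order 0.35), C5-C3 at 1.91 Å (0.45).

Where does the transition state lie? The transition state lies at 53% of the stretch of the path in which the bonds change. The blind forecast that the transition state would be central holds: judged by how far the bond changes have come at the transition state, 51% on average (under 40% early, over 60% late), the transition state is central; the per cent of the stretch says where it lies on the way, which is another measure.

Do C5-C3 and C5-C4 change together or one after the other? C5-C3 reaches half of its change at 48% of the stretch of the path in which the bonds change, and C5-C4 reaches half of its change at 56% of that stretch. The blind forecast that the two bonds would change together along the path is one that the numbers lean against: they put the breaking of C5-C3 ahead, though not by enough on every measure for a firm call.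

The climb to the transition state comes out as a 25.0 kcal/mol barrier in electronic energy above the minimum at the reactant end of the path at ωB97M-V/def2-TZVP//B3LYP-D3(BJ)/def2-SVP in the gas phase. The calculation also gives a 22.0 kcal/mol barrier in electronic energy above the minimum at the reactant end of the path at B3LYP-D3(BJ)/def2-SVP in the gas phase. The blind forecast of 20.0 kcal/mol for the barrier in electronic energy above the minimum at the reactant end of the path at B3LYP-D3(BJ)/def2-SVP in the gas phase was 2.0 kcal/mol too low, which counts as a hit.

As for the shape of the path, the blind forecast that the path would run in one stage holds: the path has a single stage.

Looking again at C5, at 75% of the stretch of the path in which the bonds change the electronic energy at B3LYP-D3(BJ)/def2-SVP in the gas phase is 13.6 kcal/mol above the minimum at the reactant end of the path, with C5-C4 at 1.70 Å (bond order 0.74), C5-C3 at 2.16 Å (0.12). At 75% of that stretch the path is not yet at its end: the energy there lies 13.4 kcal/mol above the minimum at the product end of the path. The step has a reaction energy of 0.2 kcal/mol in electronic energy between the minima at the two ends of the path at B3LYP-D3(BJ)/def2-SVP in the gas phase.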